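Bonds to sort out in `C[C@:4](N)([OH:8])/[C:6](O)=[CH:2]\N>>C[C@@:4]1(N)[C@H:2](N)[C:6]1(O)[OH:8]`: C4-C2 and C6-O8 to make, C4-O8 to break. The bonds that change in this step: a carbon-carbon bond forms, a carbon-oxygen bond forms, a carbon-oxygen bond breaks and a carbon-carbon double bond becomes a single bond; the members of its class, steps that start from one molecule, drawn from a public data set and recomputed here, share this pattern. For the class it counts which bonds change and which of them share an atom, nothing else in the molecule; no member has more than 10 non-hydrogen atoms.

Now the drawing, atom by atom. The reactant is an open chain of four carbons, with no ring anywhere in it. C4 is a stereocentre carrying a methyl group, an amino group and the hydroxyl oxygen O8, and its fourth bond goes to C6. C6 carries a second hydroxyl group and is double-bonded to C2. C2 carries one hydrogen and an amino group, so the double bond has an oxygen on one end and a nitrogen on the other, and its geometry is drawn as defined. In the same step O8 changes carbon, from C4 to its neighbour C6, C4 bonds to C2 at the other end of the double bond, and C6-C2 drops to a single bond. At the saddle point the reacting atoms form a ring of four atoms. New in the product is a three-membered carbon ring made of C4, C2 and C6: C6 now bears two hydroxyl groups, C4 a methyl and an amino group, and C2, a new stereocentre, its amino group and a hydrogen.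

Geometries from B3LYP-D3(BJ)/def2-SVP; on them electronic energies in the gas phase, barriers from the minimum at the reactant end of the path. 61.4 kcal/mol at M06-2X/def2-TZVP, 59.3 kcal/mol at ωB97M-V/def2-TZVP: this step's barrier moves by -2.1 kcal/mol between the two. Over 125 steps of the class, computed alike, that change has a median of -2.7 kcal/mol; its middle eight tenths run from -3.8 kcal/mol to -1.8 kcal/mol: this step lies inside that span. A next step of this class computed alike: its barrier at M06-2X/def2-TZVP plus the class's median, give or take 1.1 kcal/mol, is what to expect at ωB97M-V/def2-TZVP: it held in eight of ten or more of these steps. With nothing added this step's barrier at M06-2X/def2-TZVP lies 2.1 kcal/mol from the one at ωB97M-V/def2-TZVP; the class's median brings it to 58.7 kcal/mol, which is 0.6 kcal/mol off: within the allowance. This step is one of the 125 steps counted.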